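`N#CC[N:9]=[N+:1]=[N-:5].CCO[C:8]#[CH:2]`

You have two bonds to make, N9-C8 and N5-C2, and three that stay in place at a reduced order, N9-N1, N1-N5 and C8-C2, all in this reaction: `N#CC[N:9]=[N+:1]=[N-:5].CCO[C:8]#[CH:2]>>CCO[c:8]1[n:9](CC#N)[n:1][n:5][cH:2]1`. As drawn, from left to right, this step is a 1,3-dipolar cycloaddition of an azide to an alkyne.

What are the two molecules? On the left stands azidoacetonitrile, `N#CC[N:9]=[N+:1]=[N-:5]`. Its azide chain runs N9, N1, N5, with double bonds drawn for N9-N1 and N1-N5. The central atom, N1, carries a formal plus charge, and the terminal atom, N5, a formal minus charge. N9 is the only one of the three with a substituent: a methylene carbon that bears the cyano group. The cyano group itself takes no part in the bond changes.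

The partner is ethoxyacetylene, `CCO[C:8]#[CH:2]`, with a triple bond drawn for C8-C2. What sits at its two reacting carbons? C8 carries the oxygen of the ethoxy group, and C2 carries a hydrogen.

Which end of the azide meets which carbon? As drawn, the substituted nitrogen N9 bonds to the ethoxy-bearing carbon C8, and the terminal nitrogen N5 bonds to the hydrogen-bearing carbon C2. At the saddle point, the reacting atoms C8, N9, N1, N5 and C2 form a ring of five atoms.

And what is new in the product, `CCO[c:8]1[n:9](CC#N)[n:1][n:5][cH:2]1`? It is a triazole ring, drawn aromatic, with no formal charges left. Its neighbouring atoms N9 and C8 bear the cyanomethyl and ethoxy groups, and C2 keeps its hydrogen.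

Geometries from B3LYP-D3(BJ)/def2-SVP; on them electronic energies in the gas phase, barriers from the separated molecules. The barrier of this step: 11.5 kcal/mol at B3LYP-D3(BJ)/def2-SVP; 16.8 kcal/mol at ωB97M-V/def2-TZVP; the move, +5.3 kcal/mol. The 125 steps of its class computed alike show +5.8 kcal/mol in the median for that change, eight of ten between +5.1 kcal/mol and +6.7 kcal/mol: this step lies inside that span. What to allow for on a next step of this class computed alike: 0.9 kcal/mol around the barrier at B3LYP-D3(BJ)/def2-SVP with the class's median added, as in eight of ten or more of these steps. Held against this step: the sum, 17.3 kcal/mol, lies 0.5 kcal/mol from the barrier at ωB97M-V/def2-TZVP, 16.8 kcal/mol: inside the allowance.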